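Notes to self on the bromofuran case. What the forecaster could see: the two drawn reactants, the drawn product, the list of bonds that change, and the level and medium asked about. What it could not see: any length, any bond order, any energy from the calculation.

The structures, so I have them in one place: `Br[c:1]1o[cH:5][cH:3][cH:7]1.N#C/[CH:6]=[CH:9]/C#N>>N#C[C@H:6]1[C@:1]2(Br)O[C@@H:5]([CH:3]=[CH:7]2)[C@@H:9]1C#N`. For naming, partner A is `Br[c:1]1[cH:7][cH:3][cH:5]o1`, which bears C1, C3, C5 and C7, and partner B is `N#C/[CH:6]=[CH:9]/C#N`, which bears C6 and C9. Partner A is a five-membered ring with one oxygen, and bromine stands on C1; C5, on the other side of the oxygen, bears only hydrogen. Partner B has a cyano group on each of C6 and C9, trans across the double bond. Two bonds form: C1-C6 closes at the bromine-bearing carbon, and C5-C9 closes at the carbon with hydrogen. Inside the ring of partner A, C1-C7 drops to a single bond and so does C3-C5, while C7-C3 rises to a double bond. C6-C9 drops to a single bond too. In the product the oxygen bridges C1 and C5, and bromine ends up on a bridgehead.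

Now the forecast. The forecaster reasoned that the ring of partner A gives up a special stabilisation of its own on reacting, so the barrier should lie above that of a plain open-chain diene. It thought that the two cyano groups would pull the barrier down somewhat through electron flow from the ring to the alkene. It also argued that bromine on C1 would weaken the ring as a donor and would get in the way at that terminus, which should push the barrier back up. On the geometry, the forecaster expected the two ends of the ring to behave unequally. It reasoned that C5 would be the more open and more nucleophilic end, so that C5-C9 should be the closer contact at the saddle point and C1-C6 the more distant one. On position, the forecaster thought that the energy released would be limited by the stabilisation given up, so the saddle point should sit midway along the path.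

On to the computed saddle point, geometry before energy. The reacting atoms form a ring of six atoms there. At the bromine end, the optimised structure has C1-C6 at 2.11 Å at the transition state. The forecast of 2.35 Å for C1-C6 came out 0.24 Å too long. At the hydrogen end the same structure shows C5-C9 at 2.09 Å. For this second contact, the forecast of 2.15 Å for C5-C9 came out 0.06 Å too long, which counts as a hit. Side by side, C1-C6 at the transition state, 2.11 Å, and C5-C9, 2.09 Å, are about the same.

Next question: how far have the bonds come at that point? One convention to fix beforehand: by bond order is meant the Wiberg bond order in the IAO basis, by charge the IAO charge, at B3LYP-D3(BJ)/def2-SVP. By that measure, C1-C6 has made 46% of its change in bond order at the transition state, and C5-C9 has made 49% of its change in bond order. The calculation also reports a synchronicity of 0.97 at the transition state. Along the whole route, along the path C5-C9 and C1-C6 change together. Where the saddle point lies on the path: the blind forecast that the transition state would be central holds: the saddle point is central.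

Electron flow, for my own reference: partner A has given up 0.23 e of charge at the transition state. On the orbital side, the gap from the HOMO of partner B to the LUMO of partner A at B3LYP-D3(BJ)/def2-SVP, 8.4 eV, is larger than the gap from the HOMO of partner A to the LUMO of partner B at B3LYP-D3(BJ)/def2-SVP, 3.1 eV.

Then the energies. The convention comes before anything else: barriers are counted from the separated molecules; unless something else is named they are given in electronic energy, in the gas phase, at B3LYP-D3(BJ)/def2-TZVP//B3LYP-D3(BJ)/def2-SVP. The split of the climb into parts is worth keeping: the 23.2 kcal/mol of electronic energy to distort partner A, the 16.2 kcal/mol of electronic energy to distort partner B and the electronic interaction energy of -25.8 kcal/mol between them add up to the barrier of 13.6 kcal/mol in electronic energy above the separated molecules at B3LYP-D3(BJ)/def2-SVP in the gas phase. The reaction as a whole comes with a -5.6 kcal/mol reaction energy in electronic energy between the separate, relaxed molecules of the two sides at B3LYP-D3(BJ)/def2-TZVP//B3LYP-D3(BJ)/def2-SVP in the gas phase. Finally the height that was asked for, where the computed profile has a barrier in electronic energy above the separated molecules at B3LYP-D3(BJ)/def2-TZVP//B3LYP-D3(BJ)/def2-SVP in the gas phase that comes to 16.9 kcal/mol. Against that number, the blind forecast of 22.0 kcal/mol for the barrier in electronic energy above the separated molecules at B3LYP-D3(BJ)/def2-TZVP//B3LYP-D3(BJ)/def2-SVP in the gas phase came out 5.1 kcal/mol too high. With the geometries unchanged, a better level, ωB97M-V/def2-TZVP, gives this step a reaction energy of -16.1 kcal/mol.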